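I read a scheme like this one by what sits on the reacting atoms: `[F:7][C:1][F:2].Fc1cccc([C:3]#[C:8]C(F)(F)F)c1>>Fc1cccc([C:3]2=[C:8](C(F)(F)F)[C@@:1]2([F:7])[F:2])c1`. As drawn, from left to right, this step is an addition of a singlet carbene to an alkyne (a cyclopropene forms). The small partner, `[F:7][C:1][F:2]`, is a single carbon, C1, holding two fluorines, F7 and F2, and nothing else. That carbon has two bonds, no hydrogen and no formal charge as drawn. The other partner, `Fc1cccc([C:3]#[C:8]C(F)(F)F)c1`, is an alkyne with two different ends. C3 carries a benzene ring, and that ring has a fluorine of its own, meta to the alkyne. C8 carries a trifluoromethyl group, whose three fluorines sit one carbon away from the reacting atom. Neither alkyne carbon has a hydrogen on it. Nothing in the drawing carries a charge on the aryl ring or the alkyne either. Two new bonds are needed, both to the same carbon. C1-C3 forms on the aryl end, and C1-C8 forms on the trifluoromethyl end. C3-C8, a triple bond in the alkyne, drops to a double bond. Both partners end up in one molecule, `Fc1cccc([C:3]2=[C:8](C(F)(F)F)[C:1]2([F:7])[F:2])c1`, and no atom leaves. What is new in it is a three-membered carbon ring with a double bond inside. In that ring C1 bears F7 and F2, C3 the fluorinated benzene ring and C8 the trifluoromethyl group. Gas phase, electronic energies, barriers from the separated molecules; the geometries come from B3LYP-D3(BJ)/def2-SVP. This step's barrier is 11.8 kcal/mol at M06-2X/def2-TZVP and 13.0 kcal/mol at ωB97M-V/def2-TZVP: it moves by +1.2 kcal/mol. Its class, 82 steps computed alike, has a median of +1.6 kcal/mol for that change, with eight of ten from +1.0 kcal/mol to +1.9 kcal/mol: this step lies inside that span. For a next step of this class computed alike, add the class's median to its barrier at M06-2X/def2-TZVP and allow 0.6 kcal/mol either way for the barrier at ωB97M-V/def2-TZVP: the sum lay that near in eight of ten or more of the steps counted. This step itself: 11.8 kcal/mol at M06-2X/def2-TZVP against 13.0 kcal/mol at ωB97M-V/def2-TZVP, 1.2 kcal/mol apart; with the median added 13.4 kcal/mol, 0.4 kcal/mol apart: within the allowance. This step is not among the 82 steps counted.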